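`C[C:7](=[O:1])/[CH:9]=[C:5](/CC#N)[CH3:8]`

H8-O1 has to form and H8-C8 has to break in this step: `C[C:7](=[O:1])/[CH:9]=[C:5](/CC#N)[CH3:8]>>C/[C:7]([OH:1])=[CH:9]/[C:5](CC#N)=[CH2:8]`. The step drawn here, read from left to right, is a [1,5] sigmatropic shift of hydrogen from a methyl group, cis to the carbonyl group, to the oxygen of an enone or enal, giving a dienol. On the left stands an open-chain enone, with C7 as its carbonyl carbon, O1 as the carbonyl oxygen and C5 and C9 as the two carbons of its alkene. C8 is the methyl carbon on C5, and it carries H8. On the right stands the dienol, an isomer of the enone, in which O1 is a hydroxyl oxygen bearing the former H8 and C8 is a methylene end. In the drawing, C7-O1 drops to a single bond and C5-C9 drops to a single bond, while C9-C7 rises to a double bond and C8-C5 rises to a double bond. C7 carries a methyl group on both sides, and C5 carries a cyanomethyl group on both sides. In this class one molecule becomes another; the two reaction energies told here are taken between the reactant and the product, each at its lowest located minimum, as the product side's energy less the reactant side's; geometries, harmonic frequencies and energies are all computed at B3LYP-D3(BJ)/def2-SVP in the gas phase. A correction of +0.8 kcal/mol leads from this step's reaction energy of 11.4 kcal/mol in electronic energy to 12.2 kcal/mol with zero-point energy. With the count of molecules unchanged no vibration is won from free motion or lost to it; each vibration holds zero-point energy even at absolute zero, and the correction comes from how stiff the vibrations are on either side. Class aside, over 14,077 computed steps in which one molecule becomes another, none larger than 26 non-hydrogen atoms, around a median of 0.0 kcal/mol, four in five of the corrections lie from -0.9 kcal/mol to +1.8 kcal/mol; a step of an unknown class can go by its electronic reaction energy alone, give or take 1.8 kcal/mol. For the 153 steps counted in this class alone the correction has a median of +0.8 kcal/mol and spans +0.5 kcal/mol to +1.0 kcal/mol in four cases of five; the step told here stands inside that range. The finer rule puts the reaction energy with zero-point energy of a further step of the class at its electronic reaction energy plus 0.8 kcal/mol, margin 0.3 kcal/mol (how far that range reaches from its median); it is the correction's spread that the margin measures: how accurate the reaction energy is at this level is another matter. On this step the coarser rule adds nothing: 11.4 kcal/mol against 12.2 kcal/mol computed, 0.8 kcal/mol apart, inside the coarser rule's margin of 1.8 kcal/mol. With the class's median, 11.4 kcal/mol plus 0.8 kcal/mol, the estimate for this step, 12.2 kcal/mol, meets the computed value to the tenth; on this step the class's rule is the closer of the two.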